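Notes to self, one step, structures first. On one side sits the nitrile sulfide `[CH:3]#[N+:8][S-:2]`: C3 carries a single hydrogen beyond its triple bond to N8, N8 carries the formal plus charge, and S2, bonded to N8, carries the formal minus charge. On the other side sits the vinyl ketone `O=C(C1CC1)[CH:5]=[CH2:9]`: C5 is the alkene carbon attached to the carbonyl carbon and carries one hydrogen, C9 is the methylene end, and the carbonyl carbon has a cyclopropyl group as its other substituent. With labels, the step reads `[CH:3]#[N+:8][S-:2].O=C(C1CC1)[CH:5]=[CH2:9]>>O=C(C1CC1)[C@@H:5]1[S:2][N:8]=[CH:3][CH2:9]1`. As drawn, from left to right, this step is a 1,3-dipolar cycloaddition of a nitrile sulfide to an alkene.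

Two bonds form, and each links an end of the three-atom chain C3, N8, S2 to one alkene carbon. C3-C9 is the new carbon-carbon bond, joining the hydrogen-bearing carbon of the nitrile sulfide to the methylene end. S2-C5 is the new carbon-sulfur bond, joining the sulfur to the alkene carbon that holds the carbonyl group. Worth keeping this pairing straight when redrawing the step. C9-C5 drops to a single bond. C3-N8, triple as drawn on the left, is drawn double on the right. The carbonyl group and the cyclopropyl group have no bond among those that change.

What is new in `O=C(C1CC1)[C@@H:5]1[S:2][N:8]=[CH:3][CH2:9]1` is a five-membered ring holding S2, N8, C3, C9 and C5, drawn with no formal charges. C5 now bears sulfur, hydrogen, the carbonyl group and C9, and is drawn as a stereocentre with one configuration. C9 is now a ring methylene, and C3 bears its hydrogen on a ring carbon-nitrogen double bond.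

Electronic energies in the gas phase, barriers from the complex of the two partners; both levels on geometries from B3LYP-D3(BJ)/def2-SVP. Counted from the separated molecules this step's barrier at B3LYP/def2-SVP is 5.9 kcal/mol: the two first bind to a complex 1.9 kcal/mol below them, and it is from that complex that the climb to the saddle point starts; so the barriers here count from it. The depth of the complex is no sharp number here: in a double-zeta basis close partners borrow each other's basis functions, and that lowers both the complex and the transition state by a few kcal/mol against the separated molecules. 7.8 kcal/mol at B3LYP/def2-SVP, 6.4 kcal/mol at B3LYP-D3(BJ)/def2-SVP: this step's barrier moves by -1.4 kcal/mol between the two. Over 667 steps of the class, computed alike, that change has a median of -2.7 kcal/mol; its middle eight tenths run from -3.8 kcal/mol to -1.2 kcal/mol: this step lies inside that span. A next step of this class computed alike: its barrier at B3LYP/def2-SVP plus the class's median, give or take 1.5 kcal/mol, is what to expect at B3LYP-D3(BJ)/def2-SVP: it held in eight of ten or more of these steps. This step's own sum, 5.1 kcal/mol, misses its barrier at B3LYP-D3(BJ)/def2-SVP by 1.3 kcal/mol: within the allowance; without the median added the miss is 1.4 kcal/mol; this step is one of the 667 steps counted.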